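Let us put the step on the board: `[CH2:2]=[CH2:3].[H]/N=[C:5](/N)[CH:9]=O>>[H]/N=[C:5](/N)[CH2:2][CH2:3][CH:9]=O`. C3-C9 forms, C2-C5 forms, C9-C5 breaks, and C3-C2 drops to a single bond. Reading the drawing, C5 keeps its two nitrogens, and C9 keeps its oxygen and its hydrogen. The carbons C2 and C3 end up between C5 and C9, so the open chain of the product runs C5, C2, C3, C9. At the saddle point the reacting atoms form a ring of four atoms, and those four are C2, C3, C9 and C5.

We find that saddle point, and the minima on both sides, by optimisation at B3LYP-D3(BJ)/def2-SVP. Those structures stay as they are for everything that comes now: B3LYP/def2-SVP and M06-2X/def2-TZVP enter as single points on them. What does each of these two levels do to the barrier? And how high does the barrier stand at each of the three?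

Before we write any energy on the board, we fix the convention: unless something else is named, an energy here is an electronic energy at B3LYP-D3(BJ)/def2-SVP in the gas phase, and a barrier is counted from the separated molecules.

We start with the level that shares its basis set with the geometry's own. In electronic energy in the gas phase, the change from B3LYP-D3(BJ)/def2-SVP to B3LYP/def2-SVP//B3LYP-D3(BJ)/def2-SVP raises the barrier, counted from the separated molecules, by 5.1 kcal/mol. Next comes the level that differs from the geometry's own in both parts of its name. In electronic energy in the gas phase, the change from B3LYP-D3(BJ)/def2-SVP to M06-2X/def2-TZVP//B3LYP-D3(BJ)/def2-SVP moves the barrier, counted from the separated molecules, by 1.0 kcal/mol, which counts as about the same.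

That leaves the barriers themselves, written in a row. With the saddle point and the minima on both sides kept as optimised at B3LYP-D3(BJ)/def2-SVP, the barrier in electronic energy above the separated molecules in the gas phase comes to 55.5 kcal/mol at B3LYP-D3(BJ)/def2-SVP, 60.6 kcal/mol at B3LYP/def2-SVP and 56.4 kcal/mol at M06-2X/def2-TZVP.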